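Bonds to make in `CC(=O)O/[CH:9]=[CH:3]/[CH:2]=[CH2:8].C[C:4](c1ccccc1)=[S:7]>>CC(=O)O[C@@H:9]1[CH:3]=[CH:2][CH2:8][S:7][C@:4]1(C)c1ccccc1`: C9-C4 and C8-S7; bonds to break outright: none. As drawn, from left to right, this step is a hetero-Diels-Alder reaction of a diene with a thiocarbonyl compound.

Notes on the partners. The diene is `[CH2:8]=[CH:2]/[CH:3]=[CH:9]/OC(C)=O`, an open chain of four carbons running C9, C3, C2, C8, with double bonds at C9-C3 and C2-C8, and the C9-C3 double bond is drawn trans across the chain. One terminus, C8, is a bare methylene end. The other terminus, C9, carries one hydrogen and the acetoxy group, attached through its ester oxygen. The thiocarbonyl compound is `C[C:4](=[S:7])c1ccccc1`: C4 is double-bonded to S7 and carries a methyl group and a phenyl group.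

Now the bookkeeping on the electrons as drawn. C9-C3 drops to a single bond. C2-C8 drops to a single bond. C4-S7 drops to a single bond. C3-C2, the single bond in the middle of the diene, rises to a double bond. New in `CC(=O)O[C@@H:9]1[CH:3]=[CH:2][CH2:8][S:7][C@:4]1(C)c1ccccc1` is a six-membered ring holding sulfur, with C9 and C4 as its two adjacent stereocentres: C9 now bears the acetoxy group and a hydrogen, C4 the methyl and phenyl groups, and S7 links C4 to the methylene C8.

The saddle point for these notes is the endo one, with phenyl as the reference group, and there the reacting atoms form a ring of six atoms.

Both barriers start from the separated molecules; B3LYP-D3(BJ)/def2-SVP, gas phase, is the level of geometries, harmonic frequencies and energies alike; in this class two molecules meet at the saddle point. To the electronic barrier is added the change in zero-point energy, the energy that a molecule's vibrations keep even at absolute zero. With zero-point energy the barrier of this step reads 6.6 kcal/mol, in electronic energy 5.1 kcal/mol: they differ by the correction, +1.5 kcal/mol. Four in five corrections among 148 counted steps of this class fall between +0.9 kcal/mol and +1.8 kcal/mol; the median is +1.4 kcal/mol; the step told here lies inside that range. To estimate a further step of this class, add 1.4 kcal/mol to its electronic barrier and expect to be within 0.5 kcal/mol, as for at least four in five counted steps. Checked on this step itself: 6.5 kcal/mol from the rule, 6.6 kcal/mol from the calculation, a distance of 0.1 kcal/mol, inside the margin. B3LYP-D3(BJ)/def2-SVP puts this step's electronic barrier too low: on the same geometries ωB97M-V/def2-TZVP gives 12.9 kcal/mol.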